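An exam answer opens with the bonds that form and break, and these are read from the step `CCC[C@@]1(C2=CCc3ccccc32)Cc2ccccc2[C:1]1=[O:6].[RuH2:4]<-1<-2(<-[NH:3](CC[P]1(C)C)CC[P]2(C)C)<-[C-]#[O+]>>CCC[C@@]1(C2=CCc3ccccc32)Cc2ccccc2[C@@H:1]1[O-:6].[RuH+:4]<-1<-2(<-[C-]#[O+])<-[P](CC[NH:3]2CC[P]1(C)C)(C)C`. By the drawing, C1-H4 forms while Ru4-H4 breaks. The origin of energies and geometries is OrbMol v2, a neural network potential. The organic partner is an indanone: C1 is its ketone carbon, double-bonded to O6, and the ring carbon beside C1 carries a propyl group and an indenyl group. The indenyl alkene stays as drawn, and the benzene rings take no part in the change. The metal partner is a ruthenium complex. In the starting complex Ru4 holds carbon monoxide and an amine pincer with two dimethylphosphino arms. Ru4 also holds two hydrides, H4 and a further hydride that stays in place, and the amine nitrogen N3 of the pincer carries H3. At the end C1 is a stereocentre holding O6 as an oxygen anion, and the ruthenium centre is a cation. The drawing shows a hydride transfer from ruthenium to a carbonyl carbon, which gives an ion pair.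

The drawing leaves several matters open. How do the partners lie at the start? How far along are the moving atoms at the saddle point? Does H4 leave Ru4 entirely at the end, and what becomes of H3? How much energy does the step cost, and how firmly can those figures be taken?

At the start the two molecules make up one complex. No bond lengths are given for the start and the end, as too few were checked. C1-H4 is 1.54 Å at the transition state, and Ru4-H4 stands at 1.77 Å in the transition structure. On the ketone side, at the saddle point O6-C1 reads 1.25 Å. On the pincer side, O6···H3 is 1.96 Å at the saddle point, and N3-H3 is 1.03 Å in the transition state. Ru4-N3 stands at 2.19 Å at the transition state. At the transition state the angle Ru4-H4-C1 comes to 143°, and the angle N3-H3-O6 measures 151° in the transition structure. Though it is not drawn, at the end H4 is still held by Ru4 as well. H3 stays on N3, and at the end it holds O6 in an ion pair, and its own move was not followed.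

OrbMol v2 aims to copy ωB97M-V/def2-TZVPD; a small network trained at this level on like steps corrected the electronic energies. Electronic energies contain no zero-point energy, and a hydrogen moves in this step. Barriers are counted from the starting minimum, as gas-phase electronic energy. The step has an 8.7 kcal/mol barrier. A single arrangement and conformer of the partners was followed, and a lower one may exist. The second minimum sits 7.6 kcal/mol above the first, which leaves a barrier that comes to 1.1 kcal/mol for the way back. One barrier of the step, forward or back, is near the error of the method. The earlier and later steps of the cycle were not calculated.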